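`c1ccc(C/[CH:5]=[CH:2]\[O:3][CH2:8][C:7]#[CH:1])cc1`

The ring of atoms in which the bonds change has six members, C5, C2, O3, C8, C7 and C1, and the reaction as drawn is `c1ccc(C/[CH:5]=[CH:2]\[O:3][CH2:8][C:7]#[CH:1])cc1>>c1ccc(C[C@@H:5]([CH:1]=[C:7]=[CH2:8])[CH:2]=[O:3])cc1`. As drawn, from left to right, this step is a propargyl Claisen-type [3,3]-sigmatropic rearrangement to an allene. On the left stands an ether: O3 links the alkene carbon C2 to the propargyl carbon C8. The benzyl group sits on C5, the far end of the alkene, and as drawn it stands cis to O3 across the double bond. The alkyne hangs from C8 and ends in a hydrogen on C1. On the right stands an aldehyde at C2, and the allene runs through C1, C7 and C8, with C8 as its methylene end. The new bond is C5-C1, which joins the benzyl-bearing end of the alkene to the hydrogen-bearing end of the alkyne. The bond that is lost is O3-C8, the link between the oxygen and the propargyl carbon. In the drawing, C2-O3 rises to a double bond and C5-C2 drops to a single bond. C8-C7 rises to a double bond, and the C7-C1 triple bond drops to a double bond. C5 is a stereocentre on the right, drawn as one mirror form, and the molecule on the left has none. For both reaction energies the reactant side's energy is taken off the product side's: a difference between the reactant and the product, each at its lowest located minimum; throughout this class one molecule becomes another; geometries, harmonic frequencies and energies are all computed at B3LYP-D3(BJ)/def2-SVP in the gas phase. This step has an electronic reaction energy of -24.3 kcal/mol; with zero-point energy it stands at -25.1 kcal/mol: a correction of -0.8 kcal/mol. Every vibration keeps some energy even at absolute zero, its zero-point energy; as many molecules leave as entered, and what changes is how stiff the vibrations are. Across all classes, over 14,077 computed steps in which one molecule becomes another (none larger than 26 non-hydrogen atoms), the corrections centre on a median of 0.0 kcal/mol, with four in five between -0.9 kcal/mol and +1.8 kcal/mol; for any such step of a class not counted here the electronic reaction energy stands as the estimate; margin 1.8 kcal/mol. Set apart as this class, 197 counted steps show a median correction of -0.9 kcal/mol, with -1.2 kcal/mol to -0.3 kcal/mol for four in five; this step's own correction lies inside that range. Knowing the class sharpens the estimate: take 0.9 kcal/mol off the electronic reaction energy of a further step to reach the one with zero-point energy, margin 0.6 kcal/mol, as far as that range reaches from the median; the two margins come from how far the corrections scatter; the error of the level itself is in neither. This step by the coarser rule: -24.3 kcal/mol unchanged, against -25.1 kcal/mol from the calculation, a gap of 0.8 kcal/mol, inside that rule's margin of 1.8 kcal/mol. By the class's median, -24.3 kcal/mol less 0.9 kcal/mol, the estimate for this step is -25.2 kcal/mol: a gap of 0.1 kcal/mol to the computed -25.1 kcal/mol, inside the class's margin of 0.6 kcal/mol; here the class's rule comes nearer.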